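When `[CH2:8]=[C:7](OC)[C:9](=[CH2:4])OC` meets `CC[CH:2]=[S:5]`, which of the two ways of meeting, endo or exo, comes with the lower barrier?

What do the partners bring? The diene carries a methoxy group on each of its two inner carbons, C7 and C9, and it ends in two methylene carbons, C8 and C4. The dienophile has a carbon-sulfur double bond, C2-S5, with an ethyl group and a hydrogen on C2. With labels on the reacting atoms, the reaction reads `CO[C:7](=[CH2:8])[C:9](OC)=[CH2:4].CC[CH:2]=[S:5]>>CC[C@H:2]1[CH2:8][C:7](OC)=[C:9](OC)[CH2:4][S:5]1`.

Which bonds change? Two bonds form: C8-C2 joins one methylene end of the diene to the carbon of the dienophile, and C4-S5 joins the other methylene end to sulfur. C8-C7 and C9-C4 each drop to a single bond, C7-C9 rises to a double bond, and C2-S5 drops to a single bond. The atoms C2, C8, C7, C9, C4 and S5 make up the new six-membered ring. In that ring S5 is bonded to C2 and C4, and both methoxy groups sit on the double bond between C7 and C9.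

Do the two paths differ in their bonds? They do not: each makes C8-C2 and C4-S5, and the reacting atoms form a ring of six atoms at each transition state. The paths differ in the way of meeting, endo or exo. The exo path leads to `CC[C@H:2]1[CH2:8][C:7](OC)=[C:9](OC)[CH2:4][S:5]1` and the endo path to `CC[C@@H:2]1[CH2:8][C:7](OC)=[C:9](OC)[CH2:4][S:5]1`. These two drawings are mirror images, with opposite configurations at C2, the ring carbon that bears the ethyl group, but the hand drawn is arbitrary: each path gives both enantiomers.

Where on each path does the transition state stand? The bond orders are of Wiberg's kind, in the IAO basis, at B3LYP-D3(BJ)/def2-SVP. As for the place of the two saddle points, the transition state is early in both paths.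

How high are the two passes? Both paths start from the same two molecules. Energies are given in electronic energy at ωB97M-V/def2-TZVP//B3LYP-D3(BJ)/def2-SVP in the gas phase and a barrier is counted from the separated molecules, unless something else is named. From the endo path to the exo path the barrier in electronic energy above the separated molecules at ωB97M-V/def2-TZVP//B3LYP-D3(BJ)/def2-SVP in the gas phase goes up by 1.1 kcal/mol, from 13.6 kcal/mol to 14.7 kcal/mol. With both barriers in place, the endo path is favoured over the exo path, of the paths computed.

Do the two products stand apart in energy? The reaction energy in electronic energy between the separate, relaxed molecules of the two sides at ωB97M-V/def2-TZVP//B3LYP-D3(BJ)/def2-SVP in the gas phase on the endo path, -33.0 kcal/mol, and that on the exo path, -33.0 kcal/mol, are about the same.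

Do the two transition states differ in how far the ring closure has gone? The two paths are about the same in the mean share of their change in bond order that the two forming bonds have made, the share of its change in bond order that C8-C2 has made, the share of its change in bond order that C4-S5 has made and the synchronicity, all at the transition state. For the endo transition state the two new bonds can be set side by side: C8-C2 is further along than C4-S5 at the endo transition state.

A second pair of barriers stands beside the first. The barrier in electronic energy above the separated molecules at B3LYP-D3(BJ)/def2-SVP in the gas phase on the exo path, 7.7 kcal/mol, is higher than that on the endo path, 6.3 kcal/mol.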